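`[H]/N=[C:8](/C)[CH:7](C)/[C:4](O)=[N:5]/C`

Look with me at four atoms: C8, C7, C4 and N5. At the saddle point the reacting atoms form a ring of four atoms, and every bond that changes lies in it. Let us read the step from the structures. The reactant is `[H]/N=[C:8](/C)[CH:7](C)/[C:4](O)=[N:5]/C`. C7 carries a methyl group and holds two carbon neighbours that matter here, C8 and C4. C8 belongs to the imine group; C4 carries the hydroxyl group and is drawn with a double bond to N5, which bears a methyl group of its own. The product is `[H]/N=[C:8](/C)[N:5](C)/[C:4](O)=[CH:7]\C`.

What has happened to C8? It has left C7 and now sits on N5. In bonds: N5-C8 forms and C8-C7 breaks. And the two bonds that stay? C4-C7 rises to a double bond, while N5-C4 drops to a single bond. So the imine carbon shifts from one end of a three-atom chain to the other, and the double bond shifts the opposite way.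

Now the questions. How high is the barrier for such a shift, and how does the number depend on the level at which you ask? Before any energy, one convention: unless something else is named, an energy here is an electronic energy at B3LYP-D3(BJ)/def2-SVP in the gas phase, and a barrier is counted from the minimum at the reactant end of the path. The saddle point and the minima on both sides of it were optimised at B3LYP-D3(BJ)/def2-SVP; each other level is a single point on those geometries.

What does the geometry's own level say about the two ends of the path? The calculation finds a 3.5 kcal/mol reaction energy in electronic energy between the minima at the two ends of the path at B3LYP-D3(BJ)/def2-SVP in the gas phase. And the climb itself, level by level? Here, on the geometries optimised at B3LYP-D3(BJ)/def2-SVP, the saddle point's and those of the minima on both sides, the barrier in electronic energy above the minimum at the reactant end of the path in the gas phase comes to 57.1 kcal/mol at B3LYP-D3(BJ)/def2-SVP, 57.6 kcal/mol at B3LYP/def2-SVP and 58.8 kcal/mol at ωB97M-V/def2-TZVP. What does the dispersion term do? In this case, at B3LYP-D3(BJ)/def2-SVP, in electronic energy, the D3(BJ) dispersion term moves the barrier, counted from the minimum at the reactant end of the path, by 0.6 kcal/mol, which counts as about the same. Then comes the other level, with another basis set as well: in electronic energy in the gas phase, the change from B3LYP-D3(BJ)/def2-SVP to ωB97M-V/def2-TZVP//B3LYP-D3(BJ)/def2-SVP raises the barrier, counted from the minimum at the reactant end of the path, by 1.7 kcal/mol. For the ends of the path this level yields a 5.3 kcal/mol reaction energy in electronic energy between the minima at the two ends of the path at ωB97M-V/def2-TZVP//B3LYP-D3(BJ)/def2-SVP in the gas phase.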